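The question is which bonds have to be made and which broken in `COC[C@H]1[C@H](C(=O)OC)[C@H:5]2[N:4]=[N:2][C@@H:1]1[CH:7]=[N:3]2>>COC[C@H]1[C@H](C(=O)OC)[CH:5]=[N:3][CH:7]=[CH:1]1.[N:2]#[N:4]`, and what stands on each side of the arrow.

The step drawn here, read from left to right, is a retro-Diels-Alder loss of dinitrogen from the bicyclic adduct of an azine and an alkene.

C1-N2 and N4-C5 have to be broken, and no bond has to be made between atoms that were apart. The reactant is one bicyclic molecule with two bridgehead carbons, C1 and C5, each carrying one hydrogen. Three bridges of two atoms each link them: N2 and N4, joined by a double bond; C7 and N3, also joined by a double bond, with C7 on C1 and N3 on C5; and two saturated carbons. Of those two carbons, the one bonded to C5 bears the methyl ester group and the one bonded to C1 bears the methoxymethyl group, and each has one hydrogen. Every ring of the bicycle has six members.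

The product side holds two molecules. N2 and N4 leave as dinitrogen, and N2-N4 rises to a triple bond. The other product is a single ring of five carbons and one nitrogen. In that ring, C1-C7 rises to a double bond, C5-N3 rises to a double bond, and N3-C7 drops to a single bond. C1 and C5 are stereocentres in the reactant; on the product side each is a doubly bonded ring carbon with one hydrogen.

The comparison is of electronic energies in the gas phase; both levels are run on one set of geometries, from B3LYP-D3(BJ)/def2-SVP; by reaction energy is meant the difference between the separate, relaxed molecules of the two sides.

For this step the calculation gives a reaction energy of -36.4 kcal/mol at B3LYP/def2-SVP and of -30.0 kcal/mol at B3LYP-D3(BJ)/def2-SVP: a shift of +6.4 kcal/mol.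

In this class, with 538 steps counted, the shift has its median at +5.4 kcal/mol; +4.8 kcal/mol to +5.9 kcal/mol holds eight of ten; among those counted, this step lies over that span.

On a further step of the class, the reaction energy at B3LYP-D3(BJ)/def2-SVP is estimated as the one at B3LYP/def2-SVP plus 5.4 kcal/mol, with a margin of 0.6 kcal/mol, as far as that span reaches from the median; that margin is on the change of level alone.

This step by the rule: -36.4 kcal/mol plus 5.4 kcal/mol comes to -31.0 kcal/mol; at B3LYP-D3(BJ)/def2-SVP the calculation gives -30.0 kcal/mol, a gap of 1.0 kcal/mol, outside the margin.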